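Let us start with what is drawn: `COC(=O)[C:9]1=[C:6](c2ccc(Cl)cc2)[C@@H:1]2O[C@H:2]1[CH:3]=[CH:4]2>>COC(=O)[c:9]1[c:6](-c2ccc(Cl)cc2)[cH:1]o[cH:2]1.[CH:4]#[CH:3]`. The step drawn here, read from left to right, is a retro-Diels-Alder loss of an alkyne from a 7-oxanorbornadiene to a furan. Which groups sit at the reacting atoms? C9 carries the methyl ester group, attached through its carbonyl carbon, and C6 carries a para-chlorophenyl group. These two atoms are joined by the substituted double bond of the reactant, C6-C9. Next to them stand C1 and C2, the two bridgehead carbons; each bears one hydrogen and each is bonded to the bridging oxygen. C1 is bonded to C6, and C2 to C9. The other bridge is C3-C4, a double bond with one hydrogen on each carbon; C4 is attached to C1, and C3 to C2. Count the rings as drawn: you find a six-membered carbon ring, made up of C1, C6, C9, C2, C3 and C4, spanned by the oxygen, and that bridge closes two five-membered rings. What has to happen for the alkyne to leave? Two bonds break, C1-C4 and C2-C3, both of them single carbon-carbon bonds to the unsubstituted bridge. The oxygen keeps its bonds to C1 and C2. And what becomes of the other bonds? C3-C4 ends as the triple bond of the alkyne, each carbon still bearing its hydrogen. The five-membered ring that contains the oxygen, C6 and C9 is the new furan: C1-C6 and C9-C2 rise to double bonds, and C6-C9 drops to a single bond. Barriers from the reactant at its lowest located minimum, in electronic energy, in the gas phase, on geometries optimised at B3LYP-D3(BJ)/def2-SVP. +3.2 kcal/mol: by so much this step's barrier moves from M06-2X/def2-TZVP, 39.4 kcal/mol, to ωB97M-V/def2-TZVP, 42.6 kcal/mol. Among the 193 steps of its class computed alike the median move is +3.8 kcal/mol; between +3.3 kcal/mol and +4.4 kcal/mol lie eight of ten: this step lies under the lower end of that span. For a next step of this class computed alike: add the class's median to the barrier at M06-2X/def2-TZVP and allow for 0.6 kcal/mol: in eight of ten or more of these steps the sum lay that near the barrier at ωB97M-V/def2-TZVP. This step's own sum, 43.2 kcal/mol, misses its barrier at ωB97M-V/def2-TZVP by 0.6 kcal/mol: within the allowance; the allowance is the longer of the span's two sides, so a step beyond the span's nearer end can still lie within the allowance; taken as it is, the barrier at M06-2X/def2-TZVP misses that at ωB97M-V/def2-TZVP by 3.2 kcal/mol; this step is itself among the 193 steps counted.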